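Bonds to make and break in `CCC/[C:5]([C:8](C(F)(F)F)=[O:1])=[C:6](\C)[O:7][C:4](C)=O>>CCC/[C:5](=[C:8](\C(F)(F)F)[O:1][C:4](C)=O)[C:6](C)=[O:7]`: O1-C4 forms and O7-C4 breaks. The step drawn here, read from left to right, is a 1,5-shift of an acyl group between the two oxygens of an enol ester of a 1,3-dicarbonyl compound.

In the reactant, C5 and C6 are the two carbons of the enol double bond. C5 bears a propyl group and C8, and no hydrogen. C6 bears a methyl group and O7. O7 is both the enol oxygen and the ester oxygen: it links C6 to C4. C4 is the acyl carbon that changes partners. It bears a methyl group and a doubly bonded oxygen of its own, and both of those bonds stay as drawn. C8 is a ketone carbon, doubly bonded to O1, and besides C5 it bears a trifluoromethyl group. The three fluorines stay on their carbon, which is not one of the reacting atoms. Reading along the chain, O1, C8, C5, C6 and O7 make five atoms in a row, with C4 attached at the O7 end and O1 bonded to C8 alone.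

Every bond along that chain changes its order. O1-C8 drops to a single bond and C8-C5 rises to a double bond. C5-C6 drops to a single bond and C6-O7 rises to a double bond.

The product `CCC/[C:5]([C:6](C)=[O:7])=[C:8](/[O:1][C:4](C)=O)C(F)(F)F` has C4 on O1 and a new double bond between C8 and C5. C8 now bears the trifluoromethyl group and the ester oxygen O1, and the ketone carbon is now C6, with its methyl group.

Electronic energies in the gas phase, barriers from the reactant at its lowest located minimum; both levels on geometries from B3LYP-D3(BJ)/def2-SVP. 13.3 kcal/mol at B3LYP-D3(BJ)/def2-SVP, 13.4 kcal/mol at B3LYP-D3(BJ)/def2-TZVP: this step's barrier moves by +0.1 kcal/mol between the two. The class's own record, 160 steps computed alike: a median move of -0.1 kcal/mol, eight of ten from -0.5 kcal/mol to +0.7 kcal/mol: this step lies inside that span. The class's median move, -0.1 kcal/mol, is small: what counts on a next step of this class computed alike is the allowance: the barrier at B3LYP-D3(BJ)/def2-SVP with the median added came within 0.8 kcal/mol of the barrier at B3LYP-D3(BJ)/def2-TZVP in eight of ten or more of these steps. For this step the sum is 13.2 kcal/mol and the barrier at B3LYP-D3(BJ)/def2-TZVP 13.4 kcal/mol: 0.2 kcal/mol apart, within the allowance.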